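Student: What happens in this step, `CCOC(=O)[C:2]#[N+:9][N-:3]C.C/[CH:7]=[N:5]/C>>CCOC(=O)[C:2]1=[N:9][N:3](C)[C@H:7](C)[N:5]1C`?

Tutor: Which of the two new ring bonds has come further by the transition state? Let us work toward that from the drawn structures. As drawn, from left to right, this step is a 1,3-dipolar cycloaddition of a nitrile imine to an imine. Partner A is `CCOC(=O)[C:2]#[N+:9][N-:3]C`, which bears C2, N3 and N9, and partner B is `C/[CH:7]=[N:5]/C`, which bears N5 and C7.

In partner A, C2 carries the ester group and N3 carries a methyl group, and N9 links them. In partner B, C7 carries a methyl group and a hydrogen, and N5 carries a methyl group. Two bonds form, C2-N5 and N3-C7, and the product ring of five atoms closes through C2, N9, N3, C7 and N5. N5-C7 drops to a single bond. C2-N9 is drawn triple in partner A and double in the product.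

Do the two new bonds build up evenly, or does one of them get there sooner? How far apart are the reacting atoms at the saddle point? The optimised structure has 2.20 Å for C2-N5 and 3.58 Å for N3-C7 at the transition state. For scale, the closed ring has C2-N5 at 1.41 Å at the product end of the path and N3-C7 at 1.47 Å.

Next come the bond orders. The bond orders are of Wiberg's kind, in the IAO basis and the charges are IAO charges, at B3LYP-D3(BJ)/def2-SVP. Here, C2-N5 has covered 19% of the way to its product bond order at the transition state, and N3-C7 has covered 0% of the way to its product bond order. C2-N5 is further along than N3-C7 at the transition state. The two forming bonds have made 10% of their change in bond order on average at the transition state, and the transition state is early. What of the bonds already there? The saddle point keeps N5-C7 with a bond order of 1.90 at the transition state, C2-N9 with a bond order of 2.01 and N9-N3 with a bond order of 1.50.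

Which partner supplies electrons on the way to this point? Partner B has given up 0.17 e of charge at the transition state, and partner A has taken up 0.17 e of charge at the transition state. Which pair of frontier orbitals lies closer in energy? The gap from the HOMO of partner A to the LUMO of partner B at B3LYP-D3(BJ)/def2-SVP, 6.6 eV, is larger than the gap from the HOMO of partner B to the LUMO of partner A at B3LYP-D3(BJ)/def2-SVP, 5.5 eV.

Now the energies. What follows is electronic energy at ωB97M-V/def2-TZVP on geometries from B3LYP-D3(BJ)/def2-SVP in the gas phase, with each barrier counted from the separated molecules, wherever nothing else is named. What does it cost to bend each partner into its transition-state shape? The electronic distortion energy of partner B at B3LYP-D3(BJ)/def2-SVP in the gas phase, 1.6 kcal/mol, is smaller than that of partner A, 7.0 kcal/mol. Between them, the calculation finds an electronic interaction energy of -11.3 kcal/mol between the two distorted partners at the transition state at B3LYP-D3(BJ)/def2-SVP in the gas phase.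

How high is the climb from the separated molecules? The step has a barrier that comes to 3.2 kcal/mol above the separated molecules, in electronic energy at ωB97M-V/def2-TZVP//B3LYP-D3(BJ)/def2-SVP in the gas phase. And where does the step end? It ends with a reaction energy that comes to -65.1 kcal/mol between the separate, relaxed molecules of the two sides, in electronic energy at ωB97M-V/def2-TZVP//B3LYP-D3(BJ)/def2-SVP in the gas phase.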